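In `N#C/[CH:5]=[CH:1]\[CH:6]=[CH2:9].O=[N+]([O-])[C:2]#[C:8]C(F)(F)F>>N#C[C@H:5]1[CH:1]=[CH:6][CH2:9][C:8](C(F)(F)F)=[C:2]1[N+](=O)[O-]` two bonds have to be made, C9-C8 and C5-C2, and none breaks outright. The remaining changes are changes of order: C6-C1 rises to a double bond, C9-C6 drops to a single bond, C1-C5 drops to a single bond, and C8-C2 drops to a double bond.

Where does each group stand once these changes are made? C5 carries the cyano group, C2 the nitro group and C8 the trifluoromethyl group, while C9 ends as a methylene unit. The six carbons C5, C1, C6, C9, C8 and C2 make up one ring in the product. The step drawn here, read from left to right, is a Diels-Alder reaction with an alkyne as the dienophile.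

On what geometries do the energies of this step rest? The saddle point and the minima on both sides were optimised at B3LYP-D3(BJ)/def2-SVP, in the gas phase. At that saddle point the reacting atoms form a ring of six atoms. Every other level named below is a single point on those geometries.

How high is the barrier to this saddle point, and how far does the number differ from level to level? Unless something else is named, barriers are counted from the separated molecules and given in electronic energy, in the gas phase, at B3LYP-D3(BJ)/def2-SVP.

Three other levels are to be asked, each in turn, and the shift comes before the barrier itself. The opening single point is B3LYP/6-31G(d). Going from B3LYP-D3(BJ)/def2-SVP to B3LYP/6-31G(d)//B3LYP-D3(BJ)/def2-SVP, in electronic energy in the gas phase, raises the barrier, counted from the separated molecules, by 9.3 kcal/mol.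

The next one is M06-2X/6-311+G(d,p), which has a name and a basis set of its own. Going from B3LYP-D3(BJ)/def2-SVP to M06-2X/6-311+G(d,p)//B3LYP-D3(BJ)/def2-SVP, in electronic energy in the gas phase, raises the barrier, counted from the separated molecules, by 3.0 kcal/mol.

The third is ωB97X-D/def2-SVP, which keeps the basis set of the geometry's own level. Going from B3LYP-D3(BJ)/def2-SVP to ωB97X-D/def2-SVP//B3LYP-D3(BJ)/def2-SVP, in electronic energy in the gas phase, raises the barrier, counted from the separated molecules, by 4.6 kcal/mol.

With the three shifts told, how high is the barrier itself at each level? With the saddle point and the minima on both sides kept as optimised at B3LYP-D3(BJ)/def2-SVP, the barrier in electronic energy above the separated molecules in the gas phase comes to 9.5 kcal/mol at B3LYP-D3(BJ)/def2-SVP, 18.8 kcal/mol at B3LYP/6-31G(d), 12.5 kcal/mol at M06-2X/6-311+G(d,p) and 14.1 kcal/mol at ωB97X-D/def2-SVP.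

That leaves the two ends of the step: what reaction energy belongs to each level, taken in the same order? The calculation assigns the step as drawn a -75.9 kcal/mol reaction energy in electronic energy between the separate, relaxed molecules of the two sides at B3LYP-D3(BJ)/def2-SVP in the gas phase. Next in the same order comes a -65.5 kcal/mol reaction energy in electronic energy between the separate, relaxed molecules of the two sides at B3LYP/6-31G(d)//B3LYP-D3(BJ)/def2-SVP in the gas phase. Then comes a -77.8 kcal/mol reaction energy in electronic energy between the separate, relaxed molecules of the two sides at M06-2X/6-311+G(d,p)//B3LYP-D3(BJ)/def2-SVP in the gas phase, and the last of the four is a -83.3 kcal/mol reaction energy in electronic energy between the separate, relaxed molecules of the two sides at ωB97X-D/def2-SVP//B3LYP-D3(BJ)/def2-SVP in the gas phase.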